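The question is which bonds change in `[CH2:4]=[S+:3][O-:5].C[C:1]#[C:7]C>>C[C:1]1=[C:7](C)[O:5][S:3][CH2:4]1`, and what margin to keep on a further step of its class. The step drawn here, read from left to right, is a 1,3-dipolar cycloaddition of a sulfine (a thiocarbonyl oxide) to an alkyne. Each alkyne carbon of `C[C:1]#[C:7]C`, C1 and C7, carries one methyl group, and the two carbons are joined by a triple bond. The sulfine `[CH2:4]=[S+:3][O-:5]` has a methylene end, C4, double-bonded to S3, which carries the positive formal charge; O5, attached to S3, carries the negative one. The product `C[C:1]1=[C:7](C)[O:5][S:3][CH2:4]1` is a five-membered ring, running C1, C7, O5, S3, C4, with no formal charge. Its new bonds are C4-C1, which joins the methylene carbon to one alkyne carbon, and O5-C7, which joins the oxygen to the other. No drawn bond is lost entirely. C1-C7 drops to a double bond. C4-S3 drops to a single bond.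

By reaction energy is meant the difference between the separate, relaxed molecules of the two sides; all energies are electronic energies in the gas phase; both levels are run on one set of geometries, from B3LYP-D3(BJ)/def2-SVP. For this step the calculation gives a reaction energy of -57.0 kcal/mol at B3LYP/def2-SVP and of -63.1 kcal/mol at B3LYP-D3(BJ)/def2-SVP; that is a shift of -6.1 kcal/mol. Over 679 counted steps of this class, the same change of level shifts the reaction energy by -8.7 kcal/mol in the median, by -10.6 kcal/mol to -6.5 kcal/mol in eight of ten; this step is among those counted and lies over that span. As to a further step of the class, its reaction energy at B3LYP/def2-SVP less 8.7 kcal/mol stands for the one at B3LYP-D3(BJ)/def2-SVP, give or take 2.2 kcal/mol (how far the span above reaches from its median); that margin is on the change of level alone. Applied to this step, the rule turns -57.0 kcal/mol into -65.7 kcal/mol (less 8.7 kcal/mol), against -63.1 kcal/mol at B3LYP-D3(BJ)/def2-SVP; the difference, 2.6 kcal/mol, is outside the margin. The def2-SVP basis is too small for the bonds of oxidised sulfur. B3LYP-D3(BJ)/def2-SVP puts this step's reaction energy too low: on the same geometries ωB97M-V/def2-TZVP gives -50.9 kcal/mol.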